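How high is the barrier when this ring leaves its chair? Take the drawing first, and read it slowly: `O=C(N(C)[O:4][C@@H:1]1[CH2:5][CH2:6][CH2:3][O:2][CH2:7]1)c1c2CN(CCc2[nH]n1)C(Nc1cc(ccc1)Cl)=O`. No bond forms or breaks: this is a tetrahydropyran ring passing out of its chair. Follow the moving part by its labels: C1 is bonded to C7, C7 to the ring oxygen O2, O2 to C3, C3 to C6, C6 to C5, and C5 back to C1, which closes a six-membered ring. The source of the energies and geometries is a neural network potential, OrbMol v2. Outside the ring, C1 carries O4, and O4 leads to a nitrogen bearing a methyl group, then to a carbonyl on a pyrazole. That pyrazole is fused to a second six-membered ring, whose ring nitrogen holds a urea ending in a chlorophenyl ring. O4 on C1 is axial in the starting chair. The ring begins as a chair and finishes as a boat-like form.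

The forecaster began from the ring itself, a saturated six-membered ether, and took the cost of leaving a chair in the matching carbon ring as the baseline, with a half-chair barrier on the way to a twist-boat. The ring oxygen O2 brought two shorter bonds, fewer eclipsing hydrogens and slightly stiffer torsions, and the forecaster judged that these changed the baseline only a little. Attention then went to O4, which pointed parallel to the axial hydrogen on C6 and to the lone pairs on O2; the steric clash looked small, yet the oxygen–oxygen lone-pair and dipole repulsion seemed to add mild strain to the start. Twisting carried O4 away from O2 and relieved part of that strain, which, in the forecaster's view, raised the start relative to the end and took a little off both the end energy and the barrier. The large amide-bearing group lay beyond O4 and the methylated hydroxamate linkage, free to rotate away, and any gas-phase contacts from its carbonyl or the pyrazole hydrogen were not specific to chair or boat. The fused bicycle and chlorophenyl urea counted as remote spectators. The forecaster therefore settled on a barrier just below the half-chair baseline and a twist-boat minimum somewhat above the start.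

Now the calculation. The potential was trained to match ωB97M-V with def2-TZVPD. The ring's puckering amplitude goes from 0.55 Å in the chair to 0.56 Å in the transition state and to 0.76 Å in the boat-like form. Barriers count from the first minimum, as gas-phase electronic energy. The answer to the opening question is a barrier of 9.5 kcal/mol. One starting conformer lies behind the barrier. Counted from the start, the final form is 4.7 kcal/mol higher. From the boat-like form, the ring faces a barrier of 4.8 kcal/mol for the way back. Set these beside the forecast. On the barrier the forecaster offered 9.8 kcal/mol, which is 0.3 kcal/mol too high. For the end minus the start the guess, 4.7 kcal/mol, equals what was computed. Two remarks finish the account. Whether this chair is the lower of the two was not computed. The opposite chair lies beyond this step and was not computed.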